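`O=C[C:6]([CH:7]=[CH2:3])=[CH2:5].Fc1ccc([CH:8]=[O:4])cc1`

The formyl group stands on C6, which is bonded to both C5 and C7, and the fluorine-bearing aryl ring stands on C8, the aldehyde carbon bonded to O4: `O=C[C:6]([CH:7]=[CH2:3])=[CH2:5].Fc1ccc([CH:8]=[O:4])cc1>>O=C[C:6]1=[CH:7][CH2:3][C@H:8](c2ccc(F)cc2)[O:4][CH2:5]1`. The step drawn here, read from left to right, is a hetero-Diels-Alder reaction of a diene with a heterodienophile. Two bonds form, C3-C8 and C5-O4. C7-C6 rises to a double bond, while C3-C7, C6-C5 and C8-O4 each drop to a single bond. The product holds a six-membered ring with O4 in it.

The forecaster reasoned that the formyl group on C6 would pull electron density out of the diene. It reasoned that the aldehyde would be an electron-poor partner too, so neither molecule should activate the other. A carbonyl pi bond should also be a less willing partner than an alkene. The forecaster inferred its barrier from that mismatch. For the whole step, two pi bonds becoming two new single bonds should release energy. The forecaster thought the strength of the carbonyl pi bond would make the step less exothermic than an all-carbon case. It judged that the aryl-carbonyl conjugation of the aldehyde would be lost as well.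

Now the height of the climb. Unless something else is named, barriers are counted from the separated molecules and given in electronic energy, in the gas phase, at ωB97M-V/def2-TZVP//B3LYP-D3(BJ)/def2-SVP. The calculation gives a 22.0 kcal/mol barrier at ωB97M-V/def2-TZVP//B3LYP-D3(BJ)/def2-SVP in the gas phase, in electronic energy, above the separated molecules. The blind forecast of 25.0 kcal/mol for the barrier in electronic energy above the separated molecules at ωB97M-V/def2-TZVP//B3LYP-D3(BJ)/def2-SVP in the gas phase turned out 3.0 kcal/mol too high.

Next along the ladder of energies comes a 23.6 kcal/mol barrier at ωB97M-V/def2-TZVP//B3LYP-D3(BJ)/def2-SVP in the gas phase, in electronic energy with zero-point energy, above the separated molecules.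

The enthalpy of activation is the heat content of the saddle point minus that of the starting molecules, with thermal motion and the pressure-volume term included. Here that quantity is a 22.8 kcal/mol barrier at ωB97M-V/def2-TZVP//B3LYP-D3(BJ)/def2-SVP in the gas phase, in enthalpy, above the separated molecules.

Free energy is the next rung, and it stands as a 36.8 kcal/mol barrier at ωB97M-V/def2-TZVP//B3LYP-D3(BJ)/def2-SVP in the gas phase, in free energy (harmonic, 1 atm), above the separated molecules. Treating the low modes after Grimme gives a 37.7 kcal/mol barrier at ωB97M-V/def2-TZVP//B3LYP-D3(BJ)/def2-SVP in the gas phase, in free energy (low modes after Grimme, 1 atm), above the separated molecules. Changing the standard state gives a 34.9 kcal/mol barrier at ωB97M-V/def2-TZVP//B3LYP-D3(BJ)/def2-SVP in the gas phase, in free energy (harmonic, 1 M), above the separated molecules. Both changes at once give a 35.8 kcal/mol barrier at ωB97M-V/def2-TZVP//B3LYP-D3(BJ)/def2-SVP in the gas phase, in free energy (low modes after Grimme, 1 M), above the separated molecules.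

Now other levels of theory. With the saddle point and the minima on both sides kept as optimised at B3LYP-D3(BJ)/def2-SVP, the barrier in electronic energy above the separated molecules in the gas phase comes to 16.7 kcal/mol at B3LYP-D3(BJ)/def2-SVP, 20.9 kcal/mol at M06-2X/def2-TZVP, 14.1 kcal/mol at PBE0-D3(BJ)/def2-SVP, 22.1 kcal/mol at ωB97X-D/6-311+G(d,p) and 22.0 kcal/mol at ωB97M-V/def2-TZVP. Set against the geometry's own level, going from B3LYP-D3(BJ)/def2-SVP to M06-2X/def2-TZVP//B3LYP-D3(BJ)/def2-SVP, in electronic energy in the gas phase, raises the barrier, counted from the separated molecules, by 4.2 kcal/mol.

Continuum solvent models come after that. At B3LYP-D3(BJ)/def2-SVP, in electronic energy, the SMD (solvation model based on density) continuum model of acetonitrile in place of the gas phase moves the barrier, counted from the separated molecules, by 0.5 kcal/mol: the two values count as about the same. At B3LYP-D3(BJ)/def2-SVP, in electronic energy, the SMD (solvation model based on density) continuum model of toluene in place of the gas phase moves the barrier, counted from the separated molecules, by 0.1 kcal/mol: the two values count as about the same.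

Where does the step lead? The path shows a -12.4 kcal/mol reaction energy at ωB97M-V/def2-TZVP//B3LYP-D3(BJ)/def2-SVP in the gas phase, in electronic energy, between the minima at the two ends of the path. The step carries a -27.3 kcal/mol reaction energy at ωB97M-V/def2-TZVP//B3LYP-D3(BJ)/def2-SVP in the gas phase, in electronic energy, between the separate, relaxed molecules of the two sides. The blind forecast of -20.0 kcal/mol for the reaction energy in electronic energy between the separate, relaxed molecules of the two sides at ωB97M-V/def2-TZVP//B3LYP-D3(BJ)/def2-SVP in the gas phase turned out 7.3 kcal/mol too high.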